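Bonds first. In `C[N:2](N)[C@@H:4](C)[C:9](=O)[OH:1]>>C[N:2](N)[C:9](=O)[C@@H:4](C)[OH:1]`, N2-C9 and C4-O1 form, and C9-O1 and C4-N2 break. I read the reactant atom by atom. C4 carries a methyl group, a hydrogen, N2 and C9. N2 carries a methyl group and an amino group as well as C4. C9 carries a carbonyl oxygen, and O1 is its hydroxyl oxygen. Now the product. C9 keeps the carbonyl oxygen and carries N2. C4 keeps its methyl group and its hydrogen and carries O1. O1 keeps its hydrogen. C4 and C9 stay joined, so N2 and O1 trade places across that link. N2 loses C4 and gains C9. O1 loses C9 and gains C4. Each of the four atoms appears in two of the changing bonds. At the transition state the reacting atoms form a ring of four atoms: N2, C9, O1 and C4.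

Four changes in one ring, and I want their sequence. By bond order is meant the Wiberg bond order in the IAO basis. Do the bonds change together or one after the other? Along the path C9-O1 lags behind N2-C9, and along the path C4-N2 changes before C9-O1. I turn to the new bond at O1, C4-O1. Along the path C4-O1 lags behind N2-C9, and along the path C4-O1 lags behind C4-N2. The path runs in one stage.

Now the energies. The level is B3LYP-D3(BJ)/def2-SVP in the gas phase and the energies are given in electronic energy, unless something else is named; a barrier is counted from the minimum at the reactant end of the path. I look at N2 and C9: at 1% of the stretch of the path in which the bonds change the electronic energy at B3LYP-D3(BJ)/def2-SVP in the gas phase is 28.2 kcal/mol above the minimum at the reactant end of the path, with N2-C9 at 2.05 Å (bond order 0.16), C4-O1 at 2.36 Å (0.01), C9-O1 at 1.36 Å (1.04), C4-N2 at 1.56 Å (0.89).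

C9 is the atom I keep in view. Where does the transition state lie? The transition state comes at 67% of the stretch of the path in which the bonds change. The climb to it comes out as an 84.3 kcal/mol barrier in electronic energy above the minimum at the reactant end of the path at B3LYP-D3(BJ)/def2-SVP in the gas phase. Beside that figure the calculation also gives an 87.5 kcal/mol barrier in electronic energy above the minimum at the reactant end of the path at ωB97M-V/def2-TZVP//B3LYP-D3(BJ)/def2-SVP in the gas phase. How far have the four bonds moved there? The four forming and breaking bonds have made 55% of their change in bond order at the transition state, on average: by that measure (under 40% early, over 60% late) it is central; where it lies on the way, in per cent of the stretch, is another measure. Which is further along there, N2-C9 or C9-O1? N2-C9 is further along than C9-O1 at the transition state. And C4-N2 against C9-O1? At the transition state, C9-O1 is less advanced than C4-N2. And C4-N2 against C4-O1? C4-N2 is further along than C4-O1 at the transition state.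

I go on to O1, with its two bonds: at 98% of the stretch of the path in which the bonds change the electronic energy at B3LYP-D3(BJ)/def2-SVP in the gas phase is 37.9 kcal/mol above the minimum at the reactant end of the path, with N2-C9 at 1.37 Å (bond order 1.16), C4-O1 at 1.66 Å (0.85), C9-O1 at 2.03 Å (0.10), C4-N2 at 2.41 Å (0.01). The point at 98% of that stretch is not the path's end: its energy stands 37.5 kcal/mol above the minimum at the product end of the path. For the whole step the calculation finds a 0.4 kcal/mol reaction energy in electronic energy between the minima at the two ends of the path at B3LYP-D3(BJ)/def2-SVP in the gas phase.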